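The forecaster could see the drawn structures, the list of bonds that change and what was asked, and it could see no number of the calculation. The step as drawn is `C#[C:2][CH:9](N)/[C:5](O)=[N:7]/C>>C#[C:2][N:7](C)/[C:5](O)=[CH:9]\N`. In the reactant, C9 carries the amino group and the alkynyl group, with C2 as the alkyne carbon bonded to it. C5 carries the hydroxyl group and is double-bonded to N7, and N7 carries the methyl group. In the product, C2 is bonded to N7 and the double bond lies between C5 and C9. So N7-C2 forms, C9-C2 breaks, C9-C5 rises to a double bond and C5-N7 drops to a single bond. At the transition state the reacting atoms C2, C9, C5 and N7 form a ring of four atoms.

The forecaster reasoned that concerted shifts of this kind should be costly, because the migrating carbon would have to hold on to two centres at once through a poorly overlapping geometry. It reasoned that no charge or lone pair would open a cheap polar route. It thought the alkynyl group should migrate comparatively well, because its triple bond could support a bridged arrangement somewhat. It also expected the amino group on C9 and the hydroxyl group on C5 to push electron density into the developing enamine unit and ease the cost. It guessed one figure for the barrier from these points.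

For the transition state, it expected both partial bonds to be stretched past normal single-bond lengths and close to each other. It reasoned that N7-C2 should come out slightly shorter than C9-C2, since a carbon-nitrogen bond should be shorter than a carbon-carbon bond. The forecaster judged the step roughly thermoneutral with a symmetric bridged saddle, so it expected a central transition state.

Now the calculation, starting with the saddle point itself, which has a single imaginary frequency of 350i cm-1. How stretched are the two partial bonds? For the breaking one, the optimised structures have C9-C2 at 1.48 Å at the reactant end of the path and C9-C2 at 1.78 Å at the transition state. The forecast of 2.05 Å for C9-C2 was 0.27 Å too long. On the nitrogen side, the calculation has N7-C2 at 1.35 Å at the product end of the path and N7-C2 at 1.52 Å at the transition state. The forecast of 1.95 Å for N7-C2 was 0.43 Å too long.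

Next question: how far have the bonds come at the saddle point? For these notes, the bond orders are of Wiberg's kind, in the IAO basis and the charges are IAO charges. The two bonds to C2 show a bond order of 0.80 for N7-C2 at the transition state and a bond order of 0.54 for C9-C2. The bridged saddle is thus less symmetric than the forecaster expected. The two bonds around C5 carry a bond order of 1.10 for C9-C5 and a bond order of 0.96 for C5-N7. In terms of progress, N7-C2 stands at 68% of its change in bond order, and C9-C2 stands at 48% of its change in bond order. The two forming and breaking bonds have made 58% of their change in bond order on average, and the calculation has a synchronicity of 0.83 at the transition state. The blind forecast that the transition state would be central holds: this is a central transition state. At the transition state, C9-C2 is less advanced than N7-C2, and along the path N7-C2 changes before C9-C2. Along the path the bonds change in one stage. The motion at the saddle point is worth writing down too: of the stretching of the two forming and breaking bonds in the imaginary mode, C9-C2 makes up 92%.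

And what does the step cost? Convention for everything below: barriers are counted from the minimum at the reactant end of the path; unless something else is named they are given in electronic energy, in the gas phase, at B3LYP-D3(BJ)/def2-SVP. The two ends of the path are separated by a reaction energy in electronic energy between the minima at the two ends of the path at B3LYP-D3(BJ)/def2-SVP in the gas phase that comes to 11.3 kcal/mol. At this level the step is more uphill than the forecaster's guess of roughly thermoneutral. For the climb, one functional gives an 84.2 kcal/mol barrier in electronic energy above the minimum at the reactant end of the path at M06-2X/def2-TZVP//B3LYP-D3(BJ)/def2-SVP in the gas phase. A second one gives an 84.9 kcal/mol barrier in electronic energy above the minimum at the reactant end of the path at ωB97M-V/def2-TZVP//B3LYP-D3(BJ)/def2-SVP in the gas phase. The number to remember is an 83.6 kcal/mol barrier in electronic energy above the minimum at the reactant end of the path at B3LYP-D3(BJ)/def2-SVP in the gas phase. The blind forecast of 48.0 kcal/mol for the barrier in electronic energy above the minimum at the reactant end of the path at B3LYP-D3(BJ)/def2-SVP in the gas phase was 35.6 kcal/mol too low.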